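Start with what the drawings alone can settle. Both reactants, `[N-:2]=[N+:5]=[N:1][c:4]1cccc(OC(F)(F)F)[n:3]1` and `[N-:2]=[N+:5]=[N:1][c:4]1cccc(-c2ccoc2)[n:3]1`, are pyridine rings with an azide group on C4, the carbon next to the ring nitrogen N3. The azide runs from C4 through N1 and N5 to the terminal N2. The bond that must form is N3-N2, and it closes a tetrazole ring fused to the pyridine. What differs between the two? One group differs, and it stands on the other carbon next to N3: trifluoromethoxy in one member, 3-furyl in the other. That group sits next to an atom that gains a bond, and it is bonded to none of the reacting atoms.

What could be said from this with no energy in hand? The forecaster reasoned that N3 would attack N2 as a nucleophile. It reasoned that anything draining electron density from N3 should slow the closure. It expected the 3-furyl group to leave N3 close to its full nucleophilicity. It expected the trifluoromethoxy group to pull electron density from N3 through its fluorines. The oxygen lone pairs should repel the arriving N2 as well. Both effects should point the same way, and the forecaster concluded that the trifluoromethoxy member would have the higher barrier and the 3-furyl member the lower. The forecaster guessed a margin for that gap as well.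

The level is ωB97M-V/def2-TZVP//B3LYP-D3(BJ)/def2-SVP in the gas phase and the energies are given in electronic energy, unless something else is named; a barrier is counted from the reactant at its lowest located minimum. The blind forecast that the 3-furyl member would have the lower barrier holds: the barrier in electronic energy above the reactant at its lowest located minimum at ωB97M-V/def2-TZVP//B3LYP-D3(BJ)/def2-SVP in the gas phase for the trifluoromethoxy member, 24.8 kcal/mol, is higher than that for the 3-furyl member, 19.5 kcal/mol. On the size of the difference, the blind forecast of 2.5 kcal/mol for the gap by which the 3-furyl member would lie below the other, both barriers taken in electronic energy above the reactant at its lowest located minimum at ωB97M-V/def2-TZVP//B3LYP-D3(BJ)/def2-SVP in the gas phase, came out 2.8 kcal/mol too small. In the calculation, the barrier in electronic energy above the reactant at its lowest located minimum at ωB97M-V/def2-TZVP//B3LYP-D3(BJ)/def2-SVP in the gas phase of the trifluoromethoxy member lies 5.3 kcal/mol above that of the 3-furyl member. A sceptic asks next how far this hangs on the method used for the energies. The barrier in electronic energy above the reactant at its lowest located minimum at B3LYP-D3(BJ)/def2-SVP in the gas phase for the trifluoromethoxy member, 26.2 kcal/mol, is higher than that for the 3-furyl member, 19.6 kcal/mol.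

Two barriers leave the transition states themselves unseen, and those have to be examined member by member. The group stands beside N3. The bond to ask about is N3-N2. Bond orders are Wiberg bond orders in the IAO basis and charges are IAO charges, at B3LYP-D3(BJ)/def2-SVP. How far has this bond come in each member? The share of its change in bond order that N3-N2 has made at the transition state of the 3-furyl member, 36%, is smaller than that at the transition state of the trifluoromethoxy member, 48%. What sits on the two atoms of that bond? The charge on N3 at the transition state of the 3-furyl member, -0.20 e, and that at the transition state of the trifluoromethoxy member, -0.18 e, are about the same. At the other end of the new bond, the calculation places -0.09 e on N2 at the transition state of the 3-furyl member beside -0.07 e on N2 at the transition state of the trifluoromethoxy member.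

Where on the path does each transition state stand? The transition state of the 3-furyl member is early, and the transition state of the trifluoromethoxy member is central. And where does the step end? The reaction energy in electronic energy between the separate, relaxed molecules of the two sides at ωB97M-V/def2-TZVP//B3LYP-D3(BJ)/def2-SVP in the gas phase for the trifluoromethoxy member, 5.9 kcal/mol, is higher than that for the 3-furyl member, -4.7 kcal/mol.

Does the share of bond order made at the transition state go along with the barrier here?

In this pair the lower barrier in electronic energy above the reactant at its lowest located minimum at ωB97M-V/def2-TZVP//B3LYP-D3(BJ)/def2-SVP in the gas phase goes with the smaller share of its change in bond order that N3-N2 has made at the transition state.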